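The problem as set concerns the addition of a secondary carbon-hydrogen bond of propane to the carbonyl group of formamide, `C[CH2:3]C.N[CH:1]=[O:9]>>C[CH:3](C)[CH:1](N)[OH:9]`. What is the barrier, and where between the two sides does the transition state lie?

The saddle point and the energies are the RGD1 data set's: electronic energies at B3LYP-D3/TZVP in the gas phase, each side as the set optimised it, each molecule on its own. The set assigned the saddle point to this reaction with a trained classifier and reports no path followed from it at a DFT level. Bond orders (Wiberg, IAO basis) and IAO charges are ours, at B3LYP-D3(BJ)/def2-SVP on the set's geometries.

The solution begins with the drawn structures. In the reactants C3 carries H3, and C1 is doubly bonded to O9. In the product C3 is bonded to C1 and O9 carries the former H3. C3-C1 forms, H3-O9 forms, C3-H3 breaks, and C1-O9 drops to a single bond. The reacting atoms make a ring of four atoms at the saddle point.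

From the structures alone, the forecaster reasoned that a four-membered arrangement of this kind should offer poor orbital overlap. The forecaster judged that the hydrogen on C3 would be neither acidic nor hydridic, and that the two methyl groups would help only slightly. It reasoned that donation from the amino group should make C1 a weaker electrophile, while it thought O9 would become somewhat more basic. The forecaster therefore expected a very high barrier. It pictured the hydrogen roughly in the middle of its transfer, with both of its bonds expected to be stretched.

How high is the barrier? The calculation finds an 82.4 kcal/mol barrier above the separate reactants. Concerning this height, the blind forecast of 62.0 kcal/mol for the barrier was 20.4 kcal/mol too low. The two sides differ by a reaction energy that comes to 5.3 kcal/mol. For the back reaction there is a reverse barrier above the product that comes to 77.1 kcal/mol.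

Where does the hydrogen sit? The optimised saddle point has C3-C1 at 2.23 Å and H3-O9 at 1.20 Å and C3-H3 at 1.53 Å at the transition state. The forecast of 1.28 Å for H3-O9 was 0.08 Å too long, which counts as a hit. On the breaking bond, the forecast of 1.38 Å for C3-H3 was 0.15 Å too short, which counts as a hit.

How far has each bond come? In bond order, C3-C1 has made 33% of its change in bond order, H3-O9 has made 47% of its change in bond order, and C3-H3 has made 72% of its change in bond order. For the two bonds at C3, at the transition state, C3-C1 is less advanced than C3-H3. As for the carbonyl bond, the computed structure retains a C1-O9 bond order of 1.15 at the transition state. For the position of the saddle point, the three forming and breaking bonds have made 51% of their change in bond order on average, and the transition state is central.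

Answer: a barrier of 82.4 kcal/mol above the separate reactants at B3LYP-D3/TZVP; a central transition state.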